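I start with the reactant, `COC(OC)[C@H:4]([CH:9]=[CH2:1])[O:8][C:6](C)=[CH2:3]`. C4 is a stereocentre with three groups that matter. It holds the dimethyl acetal carbon, the vinyl group C9 and C1, and the ether oxygen O8. O8 leads on to C6, and C6 holds a methyl group and the terminal methylene C3. So I have an allyl unit and a vinyl ether unit joined through one oxygen.

I trace the chain from end to end: C1, C9, C4, O8, C6, C3. The two ends, C1 and C3, are both terminal methylene carbons. I bring them to each other, and the reacting atoms form a ring of six atoms. I commit to that.

Now the bonds. C3-C1 forms. O8-C4 breaks. C6-O8 rises to a double bond, which leaves a methyl ketone. C4-C9 rises to a double bond, next to the acetal carbon. C3-C6 drops to a single bond. C9-C1 drops to a single bond. One bond forms, one bond breaks, four change their order. The product is `COC(/C=C\CCC(C)=O)OC`. At the saddle point the ring has the boat shape.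

How high is the barrier? Before I take any number I fix what it means: what follows is electronic energy at ωB97M-V/def2-TZVP on geometries from B3LYP-D3(BJ)/def2-SVP in the gas phase wherever nothing else is named, with each barrier counted from the reactant at its lowest located minimum.

On that footing the calculation finds a barrier of 36.1 kcal/mol in electronic energy above the reactant at its lowest located minimum at ωB97M-V/def2-TZVP//B3LYP-D3(BJ)/def2-SVP in the gas phase.

From where else can I count? The path down from the saddle point ends in a minimum of its own on the reactant side. Counted from there, I get a barrier of 32.3 kcal/mol in electronic energy above the minimum at the reactant end of the path at ωB97M-V/def2-TZVP//B3LYP-D3(BJ)/def2-SVP in the gas phase. Same saddle point, another zero, another number.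

Next question: what do other levels make of the same geometries? I set them side by side: on the geometries optimised at B3LYP-D3(BJ)/def2-SVP, the saddle point's and those of the minima on both sides, the barrier in electronic energy above the reactant at its lowest located minimum in the gas phase comes to 30.3 kcal/mol at B3LYP-D3(BJ)/def2-SVP, 28.4 kcal/mol at B3LYP-D3(BJ)/def2-TZVP, 36.3 kcal/mol at M06-2X/6-311+G(d,p), 31.9 kcal/mol at PBE0-D3(BJ)/def2-TZVP and 36.1 kcal/mol at ωB97M-V/def2-TZVP.

I read the shifts one at a time. To begin, set against B3LYP-D3(BJ)/def2-SVP, B3LYP-D3(BJ)/def2-TZVP//B3LYP-D3(BJ)/def2-SVP lowers the barrier, counted from the reactant at its lowest located minimum, by 1.9 kcal/mol, both in electronic energy in the gas phase. Next, set against B3LYP-D3(BJ)/def2-SVP, PBE0-D3(BJ)/def2-TZVP//B3LYP-D3(BJ)/def2-SVP raises the barrier, counted from the reactant at its lowest located minimum, by 1.6 kcal/mol, both in electronic energy in the gas phase. And then, set against B3LYP-D3(BJ)/def2-SVP, M06-2X/6-311+G(d,p)//B3LYP-D3(BJ)/def2-SVP raises the barrier, counted from the reactant at its lowest located minimum, by 6.0 kcal/mol, both in electronic energy in the gas phase.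

Last question: what does a surrounding medium do to this barrier? I have two solvents, each in two models, and I take them in turn. Going from the gas phase to a conductor-like polarizable continuum model of toluene at B3LYP-D3(BJ)/def2-SVP, in electronic energy, moves the barrier, counted from the reactant at its lowest located minimum, by 0.9 kcal/mol, which counts as about the same. Going from the gas phase to the SMD (solvation model based on density) continuum model of toluene at B3LYP-D3(BJ)/def2-SVP, in electronic energy, moves the barrier, counted from the reactant at its lowest located minimum, by 1.0 kcal/mol, which counts as about the same.

Now the second solvent. Going from the gas phase to a conductor-like polarizable continuum model of acetonitrile at B3LYP-D3(BJ)/def2-SVP, in electronic energy, lowers the barrier, counted from the reactant at its lowest located minimum, by 1.7 kcal/mol. Going from the gas phase to the SMD (solvation model based on density) continuum model of acetonitrile at B3LYP-D3(BJ)/def2-SVP, in electronic energy, lowers the barrier, counted from the reactant at its lowest located minimum, by 1.5 kcal/mol.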